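Look first at the step as drawn: `c1cc(OC[CH:5]=[CH2:6])[c:9]c(C(NCc2ccc(cc2)F)=O)n1>>n1ccc2OC[CH:5][CH2:6][c:9]2c1C(=O)NCc1ccc(F)cc1`. What sits on and next to the reacting atoms? C9 is a carbon of the pyridine ring, and it bears no hydrogen. One neighbour of C9 carries the amide group, and the other carries the allyloxy group. C6 is the methylene end of the alkene, and C5 is joined to the methylene group on the ether oxygen. Which bonds change? C6-C9 forms, and C6-C5 falls to a single bond. In the product, C5 is the ring carbon that carries the unpaired electron.

The drawing shows a closure of a six-membered ring by an aryl radical at an allyl group.

What would you expect from the structures alone? The forecaster reasoned that the aryl radical would be very reactive. A weak pi bond should give way to a strong sigma bond, so the transition state should be early, with a long forming bond and a low barrier. The forecaster judged the main cost to be geometric. The short tether would force the allyl chain to fold over the ring. Freezing the rotations of the chain should add an entropic penalty.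

Now the transition state: how long are the two bonds there? The optimised structure has a C6-C9 length of 2.33 Å at the transition state and a C6-C5 distance of 1.35 Å at the saddle point. For the forming bond, the guess of 2.32 Å for C6-C9 lay 0.01 Å too short. On the alkene side of the reactant, the calculation gives a C6-C5 separation of 1.33 Å at the reactant end of the path. In the new ring, you find a C6-C9 distance of 1.51 Å at the end of the path and a C6-C5 distance of 1.48 Å in the path's last minimum.

What about the energies? Here, counting starts at the starting minimum, in gas-phase free energy (low modes after Grimme, 1 atm and 298 K). The source of the energies and coordinates is OrbMol v2 (a neural network potential).

How high is the climb? The calculation yields a barrier of 4.0 kcal/mol. The blind guess of 8.5 kcal/mol for the barrier came out 4.5 kcal/mol too high. And where does the step finish? Last comes a -37.6 kcal/mol reaction energy from start to end of the path. The path began from a single starting conformer. The potential was built to copy ωB97M-V in def2-TZVPD.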